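Two ketenes stand on the left of this drawing, and the groups around the reacting atoms can be read straight off it: `CC[CH:6]=[C:1]=O.FC=[C:3]=[O:5]>>CC[C@H:6]1[C:1](=O)[O:5]/[C:3]1=C\F`. In one ketene, C6 carries an ethyl group and one hydrogen, and C1 beside it is the central ketene carbon, with its oxygen doubly bonded. In the other ketene, C3 is the central carbon and O5 is its oxygen. The remaining carbon joined to C3 carries a fluorine and one hydrogen. So the ethyl group sits directly on a reacting atom, and the fluorine sits one carbon away from one.

Now trace the labels across the arrow. The end carbon of the ethyl ketene, C6, is bonded to C3 in the product, and that new bond is C6-C3. The central carbon C1 is bonded to O5, and that new bond is C1-O5. Two bonds form and none breaks outright. C6-C1 drops to a single bond, and C3-O5 drops to a single bond.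

Walk round the product and you get a ring of four atoms: C6, C1, O5 and C3, then back to C6. C1 keeps its own oxygen as a carbonyl group, so the ring is a lactone. O5 is now the ring oxygen, with single bonds to C1 and C3. C3 keeps its double bond to the carbon bearing the fluorine, and that double bond now stands outside the ring. C6 keeps its ethyl group and its hydrogen and is a stereocentre as drawn.

Each number in a solvent rests on single points at the gas-phase geometries, in electronic energy at B3LYP-D3(BJ)/def2-SVP, and is set against the gas phase; the barrier is counted from the complex of the two partners; up to 0.5 kcal/mol counts as about the same. For this step the calculation finds a barrier of 11.7 kcal/mol in the gas phase. The conductor-like model lowers the barrier by 9.2 kcal/mol in acetonitrile and lowers it by 4.8 kcal/mol in toluene. SMD lowers the barrier by 9.3 kcal/mol in acetonitrile and lowers it by 4.3 kcal/mol in toluene. Which of the two continuum models is used, the conductor-like one or SMD, moves the barrier by no more than 0.5 kcal/mol for either solvent. By charge is meant the IAO charge. The labelled atoms are C6, the carbon bearing the ethyl group, C1, the central ketene carbon beside it, C3, the central carbon of the ketene bearing the fluorine, and O5, the oxygen on C3; at these atoms C6-C3 and C1-O5 form, C6-C1 drops to a single bond and C3-O5 drops to a single bond. The labelled atoms bear about as much charge, whatever its sign, at the transition state as at the reactant end of the path. Of every 100 steps computed alike whose labelled atoms bear about as much charge, signs aside, at the transition state, acetonitrile in the conductor-like model lowers the barrier in 48, leaves it about the same in 35 and raises it in 17: this step is one of the 48 with the lower barrier; in SMD acetonitrile lowers this step's barrier.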